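Start where nothing has changed yet, and take stock of what is on hand. One partner is `[CH:6]#[N+:3][NH-:5]`, a chain of three heavy atoms in which C6 is drawn triply bonded to N3, N3 bears a formal positive charge, and N5 bears a formal negative charge and one hydrogen. The other partner is `C/[CH:8]=[CH:4]/CO`, an alkene with a methyl group on C8 and a hydroxymethyl group on C4. The product is `C[C@H:8]1[CH:6]=[N:3][NH:5][C@@H:4]1CO`, a ring of five atoms.

What has to happen to get from one to the other? Reading the drawings, C6-C8 forms and N5-C4 forms, so the two ends of the chain are joined to the two alkene carbons. Within the chain, the triple bond C6-N3 is drawn as a double bond in the product. Within the alkene, C8-C4 drops to a single bond. The reacting atoms make a ring of five at the saddle point.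

That much the drawings settle. What do they leave open? Where on the path does the transition state lie? How high is it? Do the bonds change in one go or in separate episodes? And how far has each new bond come at the top?

Two conventions are needed to read any answer. On bonding, bond orders are Wiberg bond orders in the IAO basis and charges are IAO charges. On energies, barriers are counted from the complex of the two partners; unless something else is named they are given in electronic energy, in the gas phase, at B3LYP-D3(BJ)/def2-SVP.

Now to the path itself, beginning at its reactant end, with an eye on the two gaps that have to close. In the calculation, 3% into the stretch of the path in which the bonds change, the electronic energy at B3LYP-D3(BJ)/def2-SVP in the gas phase stands at 7.6 kcal/mol above the complex of the two partners; C6-C8 is 2.68 Å long (bond order 0.06), N5-C4 is 2.67 Å long (0.05).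

The next thing to know is the location of the top. According to the computed path, the transition state lies at 35% of the stretch of the path in which the bonds change. How is that position to be judged? By the calculation's own measure, judged by how far the bond changes have come, the transition state is early. The height at that place comes out as a 13.8 kcal/mol barrier in electronic energy above the complex of the two partners at B3LYP-D3(BJ)/def2-SVP in the gas phase. A sceptic asks what a second treatment of the same geometry makes of it, and the answer is a 14.8 kcal/mol barrier in electronic energy above the complex of the two partners at ωB97M-V/def2-TZVP//B3LYP-D3(BJ)/def2-SVP in the gas phase.

What of the two new bonds at the saddle point? The bond orders show that at the transition state, C6-C8 and N5-C4 are about equally far along. As for the form of the whole change, along the path the bonds change in one stage.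

Beyond the top, each bond has a midpoint worth locating: C6-C8 reaches half of its change at 50% of the stretch of the path in which the bonds change, and N5-C4 reaches half of its change at 54% of that stretch.

One more look is due on the product side, again at the two closing distances and at the energy. There, 76% into the stretch of the path in which the bonds change, the electronic energy at B3LYP-D3(BJ)/def2-SVP in the gas phase stands at 13.9 kcal/mol below the complex of the two partners; C6-C8 is 1.80 Å long (bond order 0.83), N5-C4 is 1.96 Å long (0.73).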